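`[CH:3]#[N+:9][O-:4].CC(=O)[C:7]1=[CH:2]CCCC1>>CC(=O)[C@@:7]12CCCC[C@@H:2]1[CH:3]=[N:9][O:4]2`

`[CH:3]#[N+:9][O-:4].CC(=O)O[C:7]1=[CH:2]CCCC1>>CC(=O)O[C@@:7]12CCCC[C@@H:2]1[CH:3]=[N:9][O:4]2`

The two reactions drawn here belong to one class: read from left to right, each is a 1,3-dipolar cycloaddition of a nitrile oxide to an alkene.

A single group separates the two reactions: on C7, the acetyl member carries an acetyl group, joined to the ring through its carbonyl carbon, and the acetoxy member carries an acetoxy group, joined to the ring through an oxygen atom that bears the acetyl unit. The nitrile oxide is the same molecule in both: C3 bears one hydrogen and is triply bonded to N9, which carries a formal positive charge, and N9 is bonded to O4, which carries a formal negative charge. The alkene in each reaction is a six-membered carbocycle with a double bond between C2 and C7; C2 bears one hydrogen, and C7 bears the varied group. In both reactions two bonds form, C3-C2 and O4-C7, and no bond breaks as drawn. C2-C7 drops to a single bond, and C3-N9 is drawn as a double bond in the product. The varied group stands directly on C7, an atom that gains a bond to O4, and lies outside the new ring. Each product is bicyclic: a five-membered ring of C3, N9, O4, C7 and C2 is fused to the six-membered carbocycle at C2-C7.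

Gaps of 1.0 kcal/mol or less are left uncalled; the zero of both barriers is the separated molecules; all barriers here are electronic energies from one level, B3LYP-D3(BJ)/def2-SVP; one set of geometries, from the gas phase, serves both media. For the acetyl member the barrier in the gas phase is 9.3 kcal/mol, for the acetoxy member it is 11.4 kcal/mol; between the two lies a gap of 2.1 kcal/mol, the acetyl member being the lower. The acetyl member's barrier stands at 11.0 kcal/mol and the acetoxy member's at 13.8 kcal/mol in a conductor-like polarizable continuum model of acetonitrile: the two lie 2.8 kcal/mol apart, and the acetyl member has the lower barrier. The acetyl member's barrier moves by +1.7 kcal/mol from the gas phase to the conductor-like model of acetonitrile, the acetoxy member's by +2.4 kcal/mol; the gap, the acetoxy member's barrier less the acetyl member's, goes from +2.1 kcal/mol to +2.8 kcal/mol: a move of 0.7 kcal/mol. Over 781 counted pairs, made of 884 reactions of this class, the median size of a barrier's move is 1.6 kcal/mol, that of a gap's move 0.3 kcal/mol; 0.7 kcal/mol or less is the move of eight gaps in ten; where the gap is called in the gas phase, in 445 pairs, the order holds in the conductor-like model of acetonitrile in 388, turns in 1 and is too close to call in 56; this pair is among those counted. Where a further pair of the class comes in, the gap in the conductor-like model of acetonitrile is usually found within 0.7 kcal/mol of the gap in the gas phase; a barrier by itself moves by 1.6 kcal/mol in the median, at least twice as far as a gap (0.3 kcal/mol); none of these numbers says how accurate the continuum model is. With 0.7 kcal/mol, the move of this pair's gap lies within the allowance of 0.7 kcal/mol; the acetyl member has the lower barrier in the gas phase and in the conductor-like model of acetonitrile alike: the order holds.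

How often such an estimate holds was counted on some computed cases of the class; for further cases it may hold less often.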